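`C/[N+:6]([O-:8])=[CH:5]/C#N.[CH2:2]=[S:1]`

The ring in which the bonds change holds five atoms, C5, N6 and O8 from one molecule and S1 and C2 from the other: `C/[N+:6]([O-:8])=[CH:5]/C#N.[CH2:2]=[S:1]>>C[N:6]1[O:8][CH2:2][S:1][C@H:5]1C#N`.

As drawn, from left to right, this step is a 1,3-dipolar cycloaddition of a nitrone to a thiocarbonyl group.

What are the two molecules on the left? The nitrone `C/[N+:6]([O-:8])=[CH:5]/C#N` has a double bond C5-N6, a positive formal charge on N6 and a negative one on O8. A methyl group stands on N6, and C5 bears a cyano group and one hydrogen. The thiocarbonyl partner `[CH2:2]=[S:1]` is thioformaldehyde, with a double bond S1-C2 and a methylene end at C2.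

What stands on the right? One neutral molecule, `C[N:6]1[O:8][CH2:2][S:1][C@H:5]1C#N`, whose ring holds nitrogen, oxygen, sulfur and two carbons.

Which bonds are new, and which are gone? Two bonds form: C5-S1, which joins sulfur to the carbon with the cyano group, and O8-C2, which joins oxygen to the methylene carbon. C5-N6 drops to a single bond, and S1-C2 drops to a single bond. The formal charges on N6 and O8 are gone.

What becomes of C5 as drawn? On the right it is a stereocentre, drawn with one configuration.

In this class two molecules become one; both reaction energies are taken between the separate, relaxed molecules of the two sides, the reactant side's energy being taken off the product side's; a single level serves throughout, B3LYP-D3(BJ)/def2-SVP in the gas phase, for geometries and harmonic frequencies too; free energies are for ideal gases at 298.15 K, each species at 1 atm. The correction of this step is +16.3 kcal/mol: its reaction energy is -27.1 kcal/mol in electronic energy and -10.8 kcal/mol in free energy. The entropy term alone comes to +13.6 kcal/mol: the product is one molecule where two moved and turned freely, and that motion is now vibration; the rest of the correction, +2.7 kcal/mol, is zero-point energy and thermal enthalpy.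

Over all 22,021 computed steps in which two molecules become one, whatever their class, none larger than 28 non-hydrogen atoms, around a median of +18.1 kcal/mol, four in five of the corrections lie from +16.1 kcal/mol to +19.7 kcal/mol; for a similar step of a class not counted here: add 18.1 kcal/mol to its electronic reaction energy; margin 2.0 kcal/mol. The margin is too narrow for some kinds of joining, though, whose correction is only about 15 kcal/mol. Narrowed to this class (40 counted steps) the median correction is +16.9 kcal/mol and four in five fall between +15.8 kcal/mol and +17.7 kcal/mol; this step lies inside that range. To estimate the reaction energy in free energy of a further step of this class, add 16.9 kcal/mol to its electronic reaction energy and allow 1.1 kcal/mol, that range's farthest reach from its median; what the margin covers is the correction's spread, not the error of a reaction energy.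

Worked on this step, the rule by the count of molecules gives -9.0 kcal/mol; computed: -10.8 kcal/mol; 1.8 kcal/mol apart, inside the count's margin of 2.0 kcal/mol. With the class known, -27.1 kcal/mol plus 16.9 kcal/mol comes to -10.2 kcal/mol, which leaves 0.6 kcal/mol to the computed -10.8 kcal/mol, inside the class's margin of 1.1 kcal/mol; of the two the class's rule lands nearer.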